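The nitrone `C/[N+:3]([O-:6])=[CH:4]/C1CC1` has a methyl group on N3 and a cyclopropyl group on C4, and O6 stands on N3 with the formal negative charge, while N3 bears the formal positive charge. The alkyne `CC[C:2]#[C:1]C` has a methyl group on C1 and an ethyl group on C2. The two alkyne carbons thus differ by one methylene unit in their substituents. The nitrone offers two ends to the alkyne, C4 and O6, and the alkyne offers two carbons, C1 and C2. Two pairings are open.

Path 1, `C/[N+:3]([O-:6])=[CH:4]/C1CC1.CC[C:2]#[C:1]C>>CC[C:2]1=[C:1](C)[C@@H:4](C2CC2)[N:3](C)[O:6]1`, makes C4-C1 and O6-C2. Path 2, `C/[N+:3]([O-:6])=[CH:4]/C1CC1.CC[C:2]#[C:1]C>>CC[C:2]1=[C:1](C)[O:6][N:3](C)[C@@H:4]1C1CC1`, makes C4-C2 and O6-C1. Each path forms two new bonds, and each product is a five-membered ring. In `CC[C:2]1=[C:1](C)[C@@H:4](C2CC2)[N:3](C)[O:6]1` the methyl-bearing C1 stands next to C4, and the ethyl-bearing C2 carries O6. In `CC[C:2]1=[C:1](C)[O:6][N:3](C)[C@@H:4]1C1CC1` the ethyl-bearing C2 stands next to C4, and the methyl-bearing C1 carries O6. In both products C4-N3 drops to a single bond, and a ring double bond joins C1 and C2. The cyclopropyl group stays on C4 and the methyl group stays on N3 on either path.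

The forecaster reasoned that methyl and ethyl were weak donors of similar strength. The forecaster judged that the two alkyne carbons would be nearly equivalent electronically. From the structures one would expect any gap to come from the size of ethyl against methyl. Both transition states should lie close in energy.

The level is ωB97M-V/def2-TZVP//B3LYP-D3(BJ)/def2-SVP in the gas phase, the energies are given in electronic energy and a barrier is counted from the separated molecules, unless something else is named. The blind forecast that the two barriers would come out about the same holds: the barrier in electronic energy above the separated molecules at ωB97M-V/def2-TZVP//B3LYP-D3(BJ)/def2-SVP in the gas phase on path 2, 15.5 kcal/mol, and that on path 1, 16.0 kcal/mol, are about the same.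

The geometries behind these two barriers come next. Charges are IAO charges and bond orders are Wiberg bond orders in the IAO basis, at B3LYP-D3(BJ)/def2-SVP. At the saddle points the reacting atoms form a ring of five atoms on both paths. The optimised structure on path 1 has lengths of 2.21 Å for C4-C1 and 2.12 Å for O6-C2 at the transition state of path 1. Path 2 shows lengths of 2.20 Å for C4-C2 and 2.14 Å for O6-C1 at the transition state of path 2. The transition state is early in both paths.

The charges on the alkyne carbons can be read in the same way. On path 1 the alkyne carbon that meets C4 carries -0.12 e on C1 at the transition state of path 1, and the alkyne carbon that meets O6 carries 0.00 e on C2. On path 2 the alkyne carbon that meets C4 carries -0.12 e on C2 at the transition state of path 2, and the alkyne carbon that meets O6 carries 0.00 e on C1. For the two nitrone ends, the two paths are about the same in the charge on C4 and the charge on O6, all at the transition state.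

Both barriers are counted from one pair of separated molecules. Set side by side, the barrier in electronic energy above the separated molecules at ωB97M-V/def2-TZVP//B3LYP-D3(BJ)/def2-SVP in the gas phase of path 1 and that of path 2 lie 0.5 kcal/mol apart, which counts as about the same. Path 2 and path 1 lie too close to name a winner.

The two products differ in which alkyne carbon carries O6. For these products, the reaction energy in electronic energy between the separate, relaxed molecules of the two sides at ωB97M-V/def2-TZVP//B3LYP-D3(BJ)/def2-SVP in the gas phase on path 2, -48.5 kcal/mol, and that on path 1, -49.2 kcal/mol, are about the same. A second pair of barriers remains, from the method of the geometries: the barrier in electronic energy above the separated molecules at B3LYP-D3(BJ)/def2-SVP in the gas phase on path 2, 11.0 kcal/mol, and that on path 1, 11.4 kcal/mol, are about the same.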